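`CC[C:1](=O)[O:8]/[CH:2]=[N:7]/c1cccc(Cl)c1`

The one position that varies in this series is the group on N7, and seven groups are tried there: 3-chlorophenyl, 3-cyanophenyl, 3,5-difluorophenyl, methoxymethyl, difluoromethyl, 4-cyanophenyl and 4-chlorophenyl. Drawn for the 3-chlorophenyl member, the reaction is `CC[C:1](=O)[O:8]/[CH:2]=[N:7]/c1cccc(Cl)c1>>CC[C:1](=O)[N:7](c1cccc(Cl)c1)[CH:2]=[O:8]`. Every member undergoes this same change. The carbonyl carbon C1, with its ethyl group and its own oxygen, leaves O8 and attaches to N7. N7-C1 forms and O8-C1 breaks. C2 stays bonded to both N7 and O8, but the drawn double bond changes its place: C2-N7 drops to a single bond and C2-O8 rises to a double bond. The chain of reacting atoms is therefore alike throughout, and the varied group stands directly on N7, the atom that takes up the new bond.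

The seven groups fall into two sets as drawn. Five attach to N7 through a carbon of a benzene ring. In the 3-chlorophenyl, 3-cyanophenyl and 3,5-difluorophenyl members, each ring substituent stands two ring bonds from that attachment carbon. In the 4-cyanophenyl and 4-chlorophenyl members, it stands three ring bonds away. The other two groups attach through a saturated carbon. In the methoxymethyl reactant, `CCC(=O)O/C=N/COC`, that carbon bears an oxygen with a methyl group. In the difluoromethyl reactant, `CCC(=O)O/C=N/C(F)F`, it bears two fluorines.

Two questions are open. How high is the barrier for each member, and which other quantity changes from member to member along with it? For the energies that come next, unless something else is named, an energy here is an electronic energy at ωB97M-V/def2-TZVP on geometries from B3LYP-D3(BJ)/def2-SVP in the gas phase and a barrier is counted from the reactant at its lowest located minimum.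

Begin with the pair that carries chlorine or a cyano group two ring bonds from the attachment carbon: the barrier in electronic energy above the reactant at its lowest located minimum at ωB97M-V/def2-TZVP//B3LYP-D3(BJ)/def2-SVP in the gas phase for the 3-chlorophenyl member, 24.4 kcal/mol, and that for the 3-cyanophenyl member, 24.7 kcal/mol, are about the same. Moving each substituent one ring position onward leads to the next pair, where the barrier in electronic energy above the reactant at its lowest located minimum at ωB97M-V/def2-TZVP//B3LYP-D3(BJ)/def2-SVP in the gas phase for the 4-cyanophenyl member, 24.7 kcal/mol, and that for the 4-chlorophenyl member, 24.5 kcal/mol, are about the same. Next, a ring with two fluorines is set beside a group with a saturated carbon on N7, and the barrier in electronic energy above the reactant at its lowest located minimum at ωB97M-V/def2-TZVP//B3LYP-D3(BJ)/def2-SVP in the gas phase for the 3,5-difluorophenyl member, 23.7 kcal/mol, and that for the methoxymethyl member, 24.4 kcal/mol, are about the same. For the group with two fluorines on its saturated carbon, the calculation arrives at a barrier for the difluoromethyl member of 25.3 kcal/mol in electronic energy above the reactant at its lowest located minimum at ωB97M-V/def2-TZVP//B3LYP-D3(BJ)/def2-SVP in the gas phase. Over all seven groups, the barriers span a range of 1.6 kcal/mol between the lowest and the highest value of the barrier in electronic energy above the reactant at its lowest located minimum at ωB97M-V/def2-TZVP//B3LYP-D3(BJ)/def2-SVP in the gas phase in the series.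

Does the reaction energy vary along with the barrier? The two members with a saturated carbon on N7 have a reaction energy of -16.3 kcal/mol in electronic energy between the reactant and the product, each at its lowest located minimum at ωB97M-V/def2-TZVP//B3LYP-D3(BJ)/def2-SVP in the gas phase for the methoxymethyl member and a reaction energy of -10.9 kcal/mol in electronic energy between the reactant and the product, each at its lowest located minimum at ωB97M-V/def2-TZVP//B3LYP-D3(BJ)/def2-SVP in the gas phase for the difluoromethyl member. The chlorine-bearing rings give a reaction energy of -11.4 kcal/mol in electronic energy between the reactant and the product, each at its lowest located minimum at ωB97M-V/def2-TZVP//B3LYP-D3(BJ)/def2-SVP in the gas phase for the 3-chlorophenyl member and a reaction energy of -11.6 kcal/mol in electronic energy between the reactant and the product, each at its lowest located minimum at ωB97M-V/def2-TZVP//B3LYP-D3(BJ)/def2-SVP in the gas phase for the 4-chlorophenyl member. The cyano-bearing rings give a reaction energy of -10.6 kcal/mol in electronic energy between the reactant and the product, each at its lowest located minimum at ωB97M-V/def2-TZVP//B3LYP-D3(BJ)/def2-SVP in the gas phase for the 3-cyanophenyl member and a reaction energy of -10.1 kcal/mol in electronic energy between the reactant and the product, each at its lowest located minimum at ωB97M-V/def2-TZVP//B3LYP-D3(BJ)/def2-SVP in the gas phase for the 4-cyanophenyl member. The ring with two fluorines completes the set with a reaction energy of -9.7 kcal/mol in electronic energy between the reactant and the product, each at its lowest located minimum at ωB97M-V/def2-TZVP//B3LYP-D3(BJ)/def2-SVP in the gas phase for the 3,5-difluorophenyl member. With these seven values in view, across the series the barrier in electronic energy above the reactant at its lowest located minimum at ωB97M-V/def2-TZVP//B3LYP-D3(BJ)/def2-SVP in the gas phase shows no usable straight-line relation with the reaction energy in electronic energy between the reactant and the product, each at its lowest located minimum at ωB97M-V/def2-TZVP//B3LYP-D3(BJ)/def2-SVP in the gas phase.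

The next quantities belong to the saddle point itself, and for them charges are IAO charges and bond orders are Wiberg bond orders in the IAO basis, at B3LYP-D3(BJ)/def2-SVP. Where on the path does that point lie? In the calculation, the transition state is central in all seven members. How long is the breaking bond O8-C1 in each member at that point? In rising order of the length of O8-C1 at the transition state: the methoxymethyl member, 1.78 Å; the 3-chlorophenyl member, 1.84 Å, and the 4-chlorophenyl member, 1.84 Å, and the 3,5-difluorophenyl member, 1.85 Å, and the 3-cyanophenyl member, 1.85 Å, and the 4-cyanophenyl member, 1.85 Å, about the same; the difluoromethyl member, 1.89 Å. What of the forming bond in the member with the two fluorines on its saturated carbon? The optimised structure has N7-C1 at 1.94 Å at the transition state of the difluoromethyl member, and at the transition state of the difluoromethyl member, N7-C1 is less advanced than O8-C1.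

A last quantity sits on the atom that carries the varied group: what charge does N7 hold at the saddle point? The two members with a saturated carbon on N7 have a charge of -0.35 e on N7 at the transition state of the difluoromethyl member and a charge of -0.33 e on N7 at the transition state of the methoxymethyl member. The cyano-bearing rings and the ring with two fluorines have a charge of -0.29 e on N7 at the transition state of the 3-cyanophenyl member, a charge of -0.29 e on N7 at the transition state of the 4-cyanophenyl member and a charge of -0.29 e on N7 at the transition state of the 3,5-difluorophenyl member. The chlorine-bearing rings have a charge of -0.29 e on N7 at the transition state of the 3-chlorophenyl member and a charge of -0.28 e on N7 at the transition state of the 4-chlorophenyl member.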